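Which bonds change in the reaction `N#CC/[CH:5]=[CH:7]\[O:3][CH2:9][C:1]#[CH:4]>>N#CC[C@H:5]([CH:4]=[C:1]=[CH2:9])[CH:7]=[O:3]`, how far is its barrier corrected, and what margin does a further reaction of the class call for?

The ring of atoms in which the bonds change has six members at the saddle point: C5, C7, O3, C9, C1 and C4, closed by the bond that forms between C5 and C4. The step drawn here, read from left to right, is a propargyl Claisen-type [3,3]-sigmatropic rearrangement to an allene.

The reactant is an ether, and O3 joins its two carbon chains. On one side stands C7, which bears one hydrogen and is double-bonded to C5. C5 bears one hydrogen and a methylene group that carries the cyano group; this cyanomethyl group and O3 are drawn cis across the C5-C7 double bond. On the other side of O3 stands C9, a methylene carbon bonded to C1. C1 is triple-bonded to C4, and C4, the end of the alkyne, bears one hydrogen. The cyano group and its methylene lie outside the six reacting atoms, and none of their bonds changes.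

One bond forms and one breaks: C5-C4 forms, and O3-C9 breaks. Four further bonds change their order. C7-O3 rises to a double bond, and C5-C7 drops to a single bond. C9-C1 rises to a double bond, and C1-C4 drops from a triple to a double bond.

The product has lost the ether link and has gained an aldehyde and an allene. C5 is now a stereocentre, drawn as one enantiomer, and bears a hydrogen, the cyanomethyl group, the aldehyde carbon C7 and the allene carbon C4. C9 is now the methylene end of the allene.

Counted from the reactant at its lowest located minimum; in this class one molecule passes through the saddle point; all at B3LYP-D3(BJ)/def2-SVP in the gas phase, the geometries and harmonic frequencies too. Zero-point energy is what a molecule's vibrations keep at absolute zero; a barrier takes in its change from starting point to saddle point. The barrier goes from 26.3 kcal/mol in electronic energy to 24.5 kcal/mol with zero-point energy: by -1.8 kcal/mol. Four in five of 177 counted reactions of the class show a correction from -2.0 kcal/mol to -1.1 kcal/mol, median -1.8 kcal/mol. For a further reaction of the class: its electronic barrier less 1.8 kcal/mol, margin 0.7 kcal/mol: enough in at least four of five counted reactions. For this reaction the median correction gives 24.5 kcal/mol, the computed barrier 24.5 kcal/mol: a gap of 0.0 kcal/mol, inside the margin.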